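Before I put any faith in a barrier, I want to know what it was counted from, so I start with the drawing. In `C[C:6](C)=[N+:2](C(F)(F)F)[BH3-:4]>>C[CH:6](C)[N:2](C(F)(F)F)[BH2:4]`, the left side has N2 carrying a trifluoromethyl group, joined to the boron atom B4 and double-bonded to C6. C6 holds two methyl groups, and B4 holds three hydrogens, one of them named H4. N2 bears a formal plus charge and B4 a formal minus charge. On the right, the former H4 sits on C6, B4 holds two hydrogens, and neither N2 nor B4 bears a formal charge. Reading across, H4-C6 forms, B4-H4 breaks and C6-N2 drops to a single bond.

The step drawn here, read from left to right, is a hydride shift from boron to carbon in the Lewis adduct of a borane and an imine. The step starts from the Lewis adduct of the borane and the imine, and the B-N bond stays; the saddle point and the path are computed here for that adduct alone, in the gas phase.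

Three questions matter to anyone who wants to use a barrier for this step. How high is the climb to the saddle point? Where does the count start? How far does the number move when the same structures are scored by other methods?

Throughout, the level is ωB97M-V/def2-TZVP//B3LYP-D3(BJ)/def2-SVP in the gas phase, the energies are given in electronic energy and a barrier is counted from the reactant at its lowest located minimum, unless something else is named. Moving H4 across in `[BH3-][N+](=C(C)C)C(F)(F)F` costs a barrier of 16.5 kcal/mol in electronic energy above the reactant at its lowest located minimum at ωB97M-V/def2-TZVP//B3LYP-D3(BJ)/def2-SVP in the gas phase.

Now the starting point. The path itself has a reactant end, and that end is another place to start counting. Counted that way, the step carries a barrier of 16.5 kcal/mol in electronic energy above the minimum at the reactant end of the path at ωB97M-V/def2-TZVP//B3LYP-D3(BJ)/def2-SVP in the gas phase.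

Next comes the method, with the structures kept as they are. On the geometries optimised at B3LYP-D3(BJ)/def2-SVP, the saddle point's and those of the minima on both sides, the barrier in electronic energy above the reactant at its lowest located minimum in the gas phase comes to 17.0 kcal/mol at B3LYP-D3(BJ)/def2-SVP, 17.5 kcal/mol at B3LYP-D3(BJ)/6-31G(d), 17.2 kcal/mol at M06-2X/def2-TZVP and 16.5 kcal/mol at ωB97M-V/def2-TZVP. The method that produced the geometries makes a handy yardstick for the other numbers. Against that yardstick, going from B3LYP-D3(BJ)/def2-SVP to B3LYP-D3(BJ)/6-31G(d)//B3LYP-D3(BJ)/def2-SVP, in electronic energy in the gas phase, moves the barrier, counted from the reactant at its lowest located minimum, by 0.5 kcal/mol: the two values count as about the same. For the second comparison, going from B3LYP-D3(BJ)/def2-SVP to M06-2X/def2-TZVP//B3LYP-D3(BJ)/def2-SVP, in electronic energy in the gas phase, moves the barrier, counted from the reactant at its lowest located minimum, by 0.2 kcal/mol: the two values count as about the same.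

Last, I look at where the step leads, which is `[BH2:4][N:2]([CH:6](C)C)C(F)(F)F`, with the former H4 on C6 and B4 still attached to N2. The step has a -32.9 kcal/mol reaction energy in electronic energy between the minima at the two ends of the path at B3LYP-D3(BJ)/def2-SVP in the gas phase. The path shows a -32.8 kcal/mol reaction energy in electronic energy between the minima at the two ends of the path at ωB97M-V/def2-TZVP//B3LYP-D3(BJ)/def2-SVP in the gas phase.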